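What sits on the reacting atoms of `[CH2:5]=[CH:2][O:6][CH2:8]/[CH:7]=[CH:3]/c1ccccn1`? C3 carries one hydrogen and a pyridine ring, joined through the ring carbon next to nitrogen. C3 and C7 share a trans double bond, and C8 is a methylene group bound to O6. O6 also carries the vinyl group made of C2 and C5, and C5 is a methylene end. Apart from hydrogen, the pyridine ring is the only group on the chain C3, C7, C8, O6, C2, C5.

What has to change? The whole reaction is `c1ccc(/[CH:3]=[CH:7]/[CH2:8][O:6][CH:2]=[CH2:5])nc1>>c1ccc([C@H:3]([CH2:5][CH:2]=[O:6])[CH:7]=[CH2:8])nc1`. C5-C3 forms and O6-C8 breaks. C2-O6 rises to a double bond, as does C8-C7, while C5-C2 and C7-C3 drop to single bonds. The product carries an aldehyde group and a terminal alkene.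

Where, then, is the fork, if both paths make and break the same bonds? It lies in the name of the shape: the reacting atoms form a ring of six atoms at the transition state, a chair on one path and a boat on the other.

The forecaster reasoned that the trans double bond would keep the pyridine ring on the outside of the allyl unit. It expected the ring to be pseudoequatorial in the chair, clear of the vinyl portion. The forecaster thought that the boat would force the ring toward the flagpole region or into eclipsing contact with C2 and its hydrogen. The forecaster argued that the boat would also eclipse bonds along the C7-C8 and O6-C2 edges, which the chair should stagger. The forecaster expected that the chair path would have the lower barrier, and it guessed the size of the gap as well.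

Unless something else is named, an energy here is an electronic energy at ωB97M-V/def2-TZVP on geometries from B3LYP-D3(BJ)/def2-SVP in the gas phase, and a barrier is counted from the reactant at its lowest located minimum. Now the barriers. The blind forecast that the chair path would have the lower barrier holds: the barrier in electronic energy above the reactant at its lowest located minimum at ωB97M-V/def2-TZVP//B3LYP-D3(BJ)/def2-SVP in the gas phase on the chair path, 34.2 kcal/mol, is lower than that on the boat path, 39.2 kcal/mol. The blind forecast of 5.0 kcal/mol for the gap by which the chair path would lie below the other, both barriers taken in electronic energy above the reactant at its lowest located minimum at ωB97M-V/def2-TZVP//B3LYP-D3(BJ)/def2-SVP in the gas phase, came out exactly right, which counts as a hit.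

What does that make of the two paths? The chair path is favoured over the boat path, of the paths computed. The barrier in electronic energy above the reactant at its lowest located minimum at ωB97M-V/def2-TZVP//B3LYP-D3(BJ)/def2-SVP in the gas phase of the boat path lies 5.0 kcal/mol above that of the chair path.

Could the gap already lie in the end points? Both paths lead to the same structure, `C=C[C@@H](CC=O)c1ccccn1`. The reaction energy in electronic energy between the separate, relaxed molecules of the two sides at ωB97M-V/def2-TZVP//B3LYP-D3(BJ)/def2-SVP in the gas phase on the chair path, -12.5 kcal/mol, and that on the boat path, -12.5 kcal/mol, are about the same.

That leaves the transition states. How far has each bond come there? The bond orders are of Wiberg's kind, in the IAO basis, at B3LYP-D3(BJ)/def2-SVP. The transition state is central in both paths. The two paths are about the same in the mean share of their change in bond order that the two forming and breaking bonds have made, the share of its change in bond order that C5-C3 has made and the share of its change in bond order that O6-C8 has made, all at the transition state.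

A sceptic asks next what does differ between the two shapes. The bonds to watch are C5-C3, the one forming, and O6-C8, the one breaking. Take the chair: at the chair transition state, C5-C3 is less advanced than O6-C8. Now the same question for the boat. O6-C8 is further along than C5-C3 at the boat transition state. And how evenly do the bond changes run on each path? The synchronicity at the chair transition state, 0.67, is larger than that at the boat transition state, 0.60.

A last question: does the gap depend on the method that supplied the geometries? The barrier in electronic energy above the reactant at its lowest located minimum at B3LYP-D3(BJ)/def2-SVP in the gas phase on the chair path, 28.8 kcal/mol, is lower than that on the boat path, 33.0 kcal/mol.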